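A student asks: when `C=C(C)/C=C/Cl` meets `C=CC(=O)C(F)(F)F`, which new bonds form, and by which path?

Let us begin with the drawing, and put the labels on: `C[C:5](=[CH2:3])/[CH:2]=[CH:6]/Cl` and `O=C(C(F)(F)F)[CH:4]=[CH2:9]`. In the diene, C3 is a bare methylene end, and its neighbour C5 carries the methyl group. At the other end of the diene, C6 carries the chlorine, and its neighbour C2 carries only hydrogen. In the other molecule, C4 carries the trifluoroacetyl group, and C9 is a bare methylene end.

Each end of the diene has to bond to one carbon of that second double bond, and there are two ways to pair them. In one pairing, C3-C9 and C6-C4 form, and C6 and C4 become neighbours in the new six-membered ring. In the other pairing, C3-C4 and C6-C9 form, and C9 then stands as a methylene between the carbon bearing the chlorine and the carbon bearing the trifluoroacetyl group. Either way, C5-C2 rises to a double bond, while C3-C5, C2-C6 and C4-C9 drop to a single bond.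

Each pairing also goes by two names. Path 1 is the endo form of the C3-C9 pairing and gives `C[C:5]1=[CH:2][C@@H:6](Cl)[C@@H:4](C(=O)C(F)(F)F)[CH2:9][CH2:3]1`, and path 2 is its exo form and gives `C[C:5]1=[CH:2][C@H:6](Cl)[C@@H:4](C(=O)C(F)(F)F)[CH2:9][CH2:3]1`. Path 3 is the endo form of the C3-C4 pairing and gives `CC1=C[C@H](Cl)C[C@H](C(=O)C(F)(F)F)C1`, and path 4 is its exo form and gives `CC1=C[C@@H](Cl)C[C@H](C(=O)C(F)(F)F)C1`. In all four, the reacting atoms form a ring of six atoms at the transition state, with the diene s-cis.

That leaves three open questions. How far has each new bond come at each transition state? Which of the four barriers is the smallest? And what sets the transition states apart?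

One convention for what comes next: bond orders are Wiberg bond orders in the IAO basis and charges are IAO charges, at B3LYP-D3(BJ)/def2-SVP. Start with the pairing of C3 with C9. C3-C9 stands at 45% of its change in bond order at the transition state of path 1, and C6-C4 stands at 11% of its change in bond order. Path 2 carries the same pairing through its exo form: C3-C9 stands at 49% of its change in bond order at the transition state of path 2, and C6-C4 stands at 15% of its change in bond order. Now turn to the pairing of C3 with C4. C3-C4 stands at 22% of its change in bond order at the transition state of path 3, and C6-C9 stands at 47% of its change in bond order. Path 4 is the exo form of this pairing: C3-C4 stands at 26% of its change in bond order at the transition state of path 4, and C6-C9 stands at 44% of its change in bond order.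

Now for the barriers. Barriers are counted from the separated molecules; unless something else is named they are given in electronic energy, in the gas phase, at ωB97M-V/def2-TZVP//B3LYP-D3(BJ)/def2-SVP. In the calculation, in rising order of the barrier in electronic energy above the separated molecules at ωB97M-V/def2-TZVP//B3LYP-D3(BJ)/def2-SVP in the gas phase: path 1, 11.5 kcal/mol; path 3, 13.2 kcal/mol; path 2, 14.3 kcal/mol; path 4, 16.0 kcal/mol. Within the endo pair, the barrier in electronic energy above the separated molecules at ωB97M-V/def2-TZVP//B3LYP-D3(BJ)/def2-SVP in the gas phase of path 1 lies 1.7 kcal/mol below that of path 3, and path 1 is favoured over path 3, of the paths computed. Path 1 can also stand beside each exo path: the barrier in electronic energy above the separated molecules at ωB97M-V/def2-TZVP//B3LYP-D3(BJ)/def2-SVP in the gas phase of path 1 lies 2.8 kcal/mol below that of path 2, and the barrier in electronic energy above the separated molecules at ωB97M-V/def2-TZVP//B3LYP-D3(BJ)/def2-SVP in the gas phase of path 4 lies 4.5 kcal/mol above that of path 1.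

What sets the transition states apart? Take their position on the path: the transition state is early in all four paths. Next, take the two new bonds within each pairing. For the pairing of C3 with C9, C3-C9 is further along than C6-C4 at the transition state of path 1, and at the transition state of path 2, C6-C4 is less advanced than C3-C9. For the pairing of C3 with C4, at the transition state of path 3, C3-C4 is less advanced than C6-C9, and at the transition state of path 4, C3-C4 is less advanced than C6-C9.

What about the charge at C6, the carbon bearing the chlorine? The endo paths show a charge of -0.13 e on C6 at the transition state of path 1 and a charge of -0.11 e on C6 at the transition state of path 3. The exo paths show a charge of -0.12 e on C6 at the transition state of path 2 and a charge of -0.11 e on C6 at the transition state of path 4.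

And the products? In rising order of the reaction energy in electronic energy between the separate, relaxed molecules of the two sides at ωB97M-V/def2-TZVP//B3LYP-D3(BJ)/def2-SVP in the gas phase: path 4, -49.1 kcal/mol; path 3, -47.8 kcal/mol, and path 1, -47.6 kcal/mol, and path 2, -47.4 kcal/mol, about the same.

One further look at the two endo paths remains. Path 1 has a barrier of 3.2 kcal/mol in electronic energy above the separated molecules at B3LYP-D3(BJ)/def2-SVP in the gas phase on path 1. Path 3 has a barrier of 4.8 kcal/mol in electronic energy above the separated molecules at B3LYP-D3(BJ)/def2-SVP in the gas phase on path 3.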